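A: The structures as drawn: `N1=C(c2[c:8]c(N(C[CH:9]=[CH2:4])C(Nc3cc(cc(C4NCCN=4)c3)C3NCCN=3)=O)cc(c2)C2NCCN=2)NCC1>>c1(C2=NCCN2)cc(C2NCCN=2)cc(NC(=O)N2C[C@H:9]([c:8]3c2cc(cc3C2=NCCN2)C2NCCN=2)[CH2:4])c1`. C8 is the radical carbon of an aryl ring. One neighbour of C8 bears the urea nitrogen, and the other bears a ring with two nitrogens. The aryl ring carries a second ring of that kind.

B: And the allyl group?

A: It sits on the same urea nitrogen. C9 is its inner alkene carbon, joined to the methylene next to that nitrogen, and C4 is its terminal methylene. The other urea nitrogen carries a hydrogen and a second aryl ring with two such rings.

B: What has to change between the two sides?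

A: C9-C8 forms, and C4-C9 falls to a single bond. In the product, C4 is the radical carbon.

In kind, the step is a five-membered ring closure by an aryl radical onto an allyl group.

B: How far apart are the two carbons of the new bond at the saddle point?

A: The saddle point shows C9-C8 at 2.46 Å in the transition structure.

B: And the new bond in the product?

A: The optimised structure has a C9-C8 separation of 1.52 Å in the path's last minimum.

B: What about the alkene bond across the three structures?

A: The calculation returns C4-C9 of length 1.32 Å at the reactant end of the path, C4-C9 at 1.33 Å at the saddle point and C4-C9 at 1.49 Å at the product end of the path.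

B: How high is the step, then?

A: Here gas-phase free energy (1 atm, 298 K, low modes after Grimme) is meant, counted from the reactant-side minimum. Both energies and geometries are those of OrbMol v2, a neural network potential. The step has a barrier that comes to 4.4 kcal/mol. The barrier belongs to a single starting conformer.

B: And where does it finish?

A: On the product side we find a reaction energy that comes to -37.4 kcal/mol from the first minimum to the last. The potential aims to copy ωB97M-V in def2-TZVPD.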